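`CCC[C-:2]([N+:3](C)=[CH2:8])[CH:10]=[C:6](C)[CH3:5]`

Student: What does it take for H5 to pass from C5 to C8 in this ylide, and how high does that climb go?

Tutor: Start with the two bonds that are drawn as changing: H5-C8 forms and H5-C5 breaks. The reaction as drawn is `CCC[C-:2]([N+:3](C)=[CH2:8])[CH:10]=[C:6](C)[CH3:5]>>CCC/[C:2]([N:3](C)[CH3:8])=[CH:10]/[C:6](C)=[CH2:5]`.

The step drawn here, read from left to right, is a [1,6] shift of hydrogen from a methyl group, cis to the dipole on the far carbon of the vinyl group, to the methylene end of a vinyl azomethine ylide, giving an N-methyl-1-aminodiene.

Read the left side atom by atom. C2 carries the formal negative charge and N3 the formal positive charge, and N3 is doubly bonded to the methylene carbon C8. C2 also bears a propyl chain and C10. C10 is doubly bonded to C6, and C6 holds C5 and another methyl group. H5 sits on C5.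

Now read the right side. The formal charges on C2 and N3 are gone, C8 is a second methyl group on N3, and C5 is a methylene end on C6. H5 is the one atom that changes its partner: every carbon and the nitrogen keep their neighbours. The bonds between them are redrawn, so N3-C8 drops to a single bond, C10-C2 rises to a double bond, C6-C10 drops to a single bond and C5-C6 rises to a double bond.

Three things are open: where the transition state lies, whether it is early or late, and how high the climb is. We also want to know what the whole step gives in energy.

Unless something else is named, an energy here is an electronic energy at B3LYP-D3(BJ)/def2-SVP in the gas phase and a barrier is counted from the minimum at the reactant end of the path. Charges are IAO charges and bond orders are Wiberg bond orders in the IAO basis.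

The atoms to watch on the climb are H5, C5 and C8. 24% of the way along the stretch of the path in which the bonds change, the electronic energy at B3LYP-D3(BJ)/def2-SVP in the gas phase lies 2.1 kcal/mol above the minimum at the reactant end of the path; H5-C8 measures 1.75 Å (bond order 0.17), H5-C5 measures 1.16 Å (0.77).

Where does the transition state lie? 42% of the stretch of the path in which the bonds change lies before the transition state.

Is it early or late? Early or late is judged here by the bond orders: on average the two forming and breaking bonds have come 34% of their way at the transition state (early under 40%, late over 60%), which makes it early; the place on the way, in per cent of the stretch, is a second measure.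

How high is the barrier? The climb comes out as a 3.3 kcal/mol barrier above the minimum at the reactant end of the path, in electronic energy at B3LYP-D3(BJ)/def2-SVP in the gas phase. Beside it stands a 5.8 kcal/mol barrier above the minimum at the reactant end of the path, in electronic energy at ωB97M-V/def2-TZVP//B3LYP-D3(BJ)/def2-SVP in the gas phase.

Beyond the saddle point, look again at H5 between C8 and C5. 96% of the way along the stretch of the path in which the bonds change, the electronic energy at B3LYP-D3(BJ)/def2-SVP in the gas phase lies 15.7 kcal/mol below the minimum at the reactant end of the path; H5-C8 measures 1.11 Å (bond order 0.88), H5-C5 measures 1.93 Å (0.06).

At 96% of that stretch the path is not yet at its end: the energy there lies 7.0 kcal/mol above the minimum at the product end of the path. The calculation gives a reaction energy of -22.7 kcal/mol between the minima at the two ends of the path, in electronic energy at B3LYP-D3(BJ)/def2-SVP in the gas phase.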